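What does the path of the step `O=[S@:9]1[CH2:6][C:7](c2ccccc2Cl)=[CH:2][CH2:3][O:1]1>>O=[S:9]=[O:1].Clc1ccccc1[C:7](=[CH2:6])[CH:2]=[CH2:3]` look like, and how high is its barrier?

At the reactant end of the path stands a six-membered ring made of S9, C6, C7, C2, C3 and O1. S9 is bonded to C6 and O1 in the ring and carries a further oxygen outside it. C6 and C3 are methylene carbons, with C6 on S9 and C3 on O1. The ring's double bond joins C7 and C2, and C7 bears the ortho-chlorophenyl group. The two sides of the arrow say which bonds are at stake. Sulfur dioxide `O=[S:9]=[O:1]` holds S9 and O1, and the diene `[CH2:3]=[CH:2][C:7](=[CH2:6])c1ccccc1Cl` holds C6, C7, C2 and C3. Two bonds must break: C6-S9 and C3-O1. C6-C7 rises to a double bond, C2-C3 rises to a double bond, C7-C2 drops to a single bond, and O1-S9 rises to a double bond. All six ring atoms take part in these changes.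

The step drawn here, read from left to right, is a retro-hetero-Diels-Alder loss of sulfur dioxide from a sultine to a diene.

Open at this stage are the height of the barrier and the place of the transition state on the path. For the numbers, two conventions apply. Barriers are counted from the minimum at the reactant end of the path; unless something else is named they are given in electronic energy, in the gas phase, at B3LYP-D3(BJ)/def2-SVP. The transition state computed for this step is the exo one; the endo one lies lower in energy. The charges are IAO charges and the bond orders are of Wiberg's kind, in the IAO basis.

The bonds to watch along the path are C6-S9 and C3-O1. In the calculation, at 1% of the stretch of the path in which the bonds change the electronic energy at B3LYP-D3(BJ)/def2-SVP in the gas phase is 2.9 kcal/mol above the minimum at the reactant end of the path, with C6-S9 at 2.01 Å (bond order 0.74), C3-O1 at 1.47 Å (0.90). C6 and C3 end up as the two outer carbons of the diene, S9 and O1 as part of sulfur dioxide.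

Where does the transition state lie? The transition state comes at 39% of the stretch of the path in which the bonds change. And what do C6-S9 and C3-O1 look like there? At 39% of the stretch of the path in which the bonds change the electronic energy at B3LYP-D3(BJ)/def2-SVP in the gas phase is 19.6 kcal/mol above the minimum at the reactant end of the path, with C6-S9 at 2.28 Å (bond order 0.41), C3-O1 at 2.01 Å (0.37). How high is the climb to that point? The calculation gives a 19.6 kcal/mol barrier in electronic energy above the minimum at the reactant end of the path at B3LYP-D3(BJ)/def2-SVP in the gas phase, and beside it stands a 24.7 kcal/mol barrier in electronic energy above the minimum at the reactant end of the path at ωB97M-V/def2-TZVP//B3LYP-D3(BJ)/def2-SVP in the gas phase. How far have the bond changes come at this point? Judged by how far the bond changes have come at the transition state, 56% on average (under 40% early, over 60% late), the transition state is central; the per cent of the stretch says where it lies on the way, which is another measure. The path runs in one stage.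

The bonds to read next are again C6-S9 and C3-O1. Here, at 77% of the stretch of the path in which the bonds change the electronic energy at B3LYP-D3(BJ)/def2-SVP in the gas phase is 13.2 kcal/mol above the minimum at the reactant end of the path, with C6-S9 at 2.61 Å (bond order 0.15), C3-O1 at 2.49 Å (0.07). The point at 77% of that stretch is not the path's end: its energy stands 4.9 kcal/mol above the minimum at the product end of the path. The step as a whole comes out with a reaction energy of 8.3 kcal/mol in electronic energy between the minima at the two ends of the path at B3LYP-D3(BJ)/def2-SVP in the gas phase.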